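Question: for the rearrangement `CO[C:5]([O:8][C@H:1](C(F)(F)F)[CH:4]=[CH2:9])=[CH2:3]>>CO[C:5](=[O:8])[CH2:3][CH2:9]/[CH:4]=[CH:1]/C(F)(F)F`, what does "the barrier" mean, and which values can be quoted for one and the same saddle point?

Start from the structures as drawn. C5 bears a methoxy group, the methylene end C3 and the oxygen O8. O8 is bonded to C1, and C1 bears a trifluoromethyl group and the vinyl unit made of C4 and C9. In the step C3-C9 forms and O8-C1 breaks. C5-O8 rises to a double bond and C1-C4 rises to a double bond, while C3-C5 drops to a single bond and C4-C9 drops to a single bond. The reacting atoms form a ring of six atoms at the transition state, and its shape is a boat. The product `COC(=O)CC/C=C/C(F)(F)F` is a methyl ester.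

The forecaster reasoned that the methoxy oxygen on C5 would support positive character on the ether side of the ring, and it reasoned that this should ease the climb. The trifluoromethyl group on C1 was expected to add only some cost. The forecaster thought that the boat shape would bring C5 and C4 into repulsive contact, so the climb should exceed that of the alternative folding. For the energy of reaction, the forecaster argued that a strong carbonyl bond and a new carbon-carbon single bond would replace weaker bonds. It thought that the internal trans alkene would add some further stabilisation.

An energy is now needed, and the convention comes with it: the level is ωB97M-V/def2-TZVP//B3LYP-D3(BJ)/def2-SVP in the gas phase and the energies are given in electronic energy, unless something else is named; a barrier is counted from the reactant at its lowest located minimum. For this saddle point the calculation finds a barrier in electronic energy above the reactant at its lowest located minimum at ωB97M-V/def2-TZVP//B3LYP-D3(BJ)/def2-SVP in the gas phase that comes to 27.1 kcal/mol. The blind forecast of 27.0 kcal/mol for the barrier in electronic energy above the reactant at its lowest located minimum at ωB97M-V/def2-TZVP//B3LYP-D3(BJ)/def2-SVP in the gas phase lies 0.1 kcal/mol under the calculated value and counts as a hit.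

Now the kind of energy is varied. Adding the zero-point term leads to a barrier in electronic energy with zero-point energy above the reactant at its lowest located minimum at ωB97M-V/def2-TZVP//B3LYP-D3(BJ)/def2-SVP in the gas phase that comes to 26.0 kcal/mol. The enthalpy of activation is the difference in enthalpy between the saddle point and the reactant, that is, the electronic difference plus zero-point and thermal terms. In this case going from electronic energy to enthalpy at B3LYP-D3(BJ)/def2-SVP in the gas phase lowers the barrier, counted from the reactant at its lowest located minimum, by 1.5 kcal/mol. The next kind is a barrier in free energy (harmonic, 1 atm) above the reactant at its lowest located minimum at ωB97M-V/def2-TZVP//B3LYP-D3(BJ)/def2-SVP in the gas phase that comes to 27.7 kcal/mol. With the other treatment of the low modes and the other standard state, the computed value is a barrier in free energy (low modes after Grimme, 1 M) above the reactant at its lowest located minimum at ωB97M-V/def2-TZVP//B3LYP-D3(BJ)/def2-SVP in the gas phase that comes to 26.7 kcal/mol.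

The starting point of the count can be changed as well, which yields a barrier in electronic energy above the minimum at the reactant end of the path at ωB97M-V/def2-TZVP//B3LYP-D3(BJ)/def2-SVP in the gas phase that comes to 22.9 kcal/mol.

There remains the energy of the whole step: the blind forecast of -28.0 kcal/mol for the reaction energy in electronic energy between the separate, relaxed molecules of the two sides at ωB97M-V/def2-TZVP//B3LYP-D3(BJ)/def2-SVP in the gas phase lies 10.7 kcal/mol over the calculated value.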